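The bonds to settle in `O=C(C(F)(F)F)/[CH:1]=[CH:6]\[CH2:9][O:5][CH:2]=[CH2:4]>>O=C(C(F)(F)F)[C@H:1]([CH2:4][CH:2]=[O:5])[CH:6]=[CH2:9]` are C4-C1, which forms, and O5-C9, which breaks. Those are the only two bonds made or cut; the remaining changes are changes of order.

Walk the reactant along its chain. C4 is a terminal methylene doubly bonded to C2, C2 carries O5, O5 is joined to the methylene C9, C9 to C6, and C6 is doubly bonded to C1. So this is an allyl vinyl ether: C4 and C2 are the vinyl part, C9, C6 and C1 are the allyl part, and O5 links them. The C6-C1 double bond is drawn cis, and C1 carries a trifluoroacetyl group, a ketone carbonyl with a trifluoromethyl group on its carbon.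

The chain C4, C2, O5, C9, C6, C1 has six atoms, and O5-C9 is its middle bond. C2-O5 rises to a double bond, which turns C2 into an aldehyde carbon. C9-C6 rises to a double bond, and that leaves a terminal vinyl group. C4-C2 and C6-C1 each drop to a single bond.

What comes out is `[CH2:9]=[CH:6][C@@H:1]([CH2:4][CH:2]=[O:5])C(=O)C(F)(F)F`. C1 now bears a hydrogen, the trifluoroacetyl group, the vinyl group made of C6 and C9, and the C4 methylene of the aldehyde arm. Those are four different groups, so C1 is a stereocentre, drawn as one enantiomer. The trifluoroacetyl group looks the same on both sides as drawn. Reactant and product are both open chains. At the saddle point the six reacting atoms form a ring, and the calculation's transition state is a boat, with the trifluoroacetyl carbonyl s-cis to the reacting C6-C1 double bond.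

Energies are electronic, at B3LYP-D3(BJ)/def2-SVP; the barrier is counted from the minimum at the reactant end of the path; each number in a solvent rests on single points at the gas-phase geometries and is set against the gas phase; 0.5 kcal/mol or less counts as about the same. For this rearrangement the calculation gives a barrier of 33.1 kcal/mol in the gas phase. Acetonitrile lowers the barrier by 0.7 kcal/mol in the conductor-like model and lowers it by 0.4 kcal/mol in SMD: the second counts as about the same as in the gas phase. Toluene lowers the barrier by 0.3 kcal/mol in the conductor-like model and lowers it by 0.2 kcal/mol in SMD: both count as about the same as in the gas phase. In the conductor-like model the barrier comes out about the same in acetonitrile and in toluene: 0.4 kcal/mol apart. By charge is meant the IAO charge. The labelled atoms are C1, C2, C4, C6, C9 and O5 of the chain as drawn, and at them C4-C1 forms, O5-C9 breaks, C2-O5 and C9-C6 rise to double bonds, and C4-C2 and C6-C1 drop to single bonds. At the transition state the labelled atoms bear 0.15 e more charge, signs aside, than at the reactant end of the path. Take 100 steps computed alike whose labelled atoms bear over 0.10 e more charge, signs aside, at the transition state: acetonitrile in the conductor-like model lowers the barrier in 64 of them, leaves it about the same in 20 and raises it in 16; this step is among the 64 with the lower barrier; in SMD acetonitrile leaves this step's barrier about the same. B3LYP-D3(BJ)/def2-SVP puts this step's gas-phase barrier too low: on the same geometries ωB97M-V/def2-TZVP gives 41.2 kcal/mol.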